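Let us start from what is drawn on the board: `C[NH:6][C@@H:1](C)[C:2](C)(C)[O:3]N>>C[NH:6][C:2](C)(C)[C@@H:1](C)[O:3]N`. C1 is a secondary carbon. It carries a methyl group, a hydrogen and the methylamino nitrogen N6. Its neighbour C2 carries two methyl groups and the oxygen O3, and O3 in turn bears an amino group. In the product the two heteroatoms have traded carbons. C2-N6 forms and C1-O3 forms. C2-O3 breaks and C1-N6 breaks. The carbon-carbon link between C1 and C2 is drawn the same on both sides, and the reacting atoms C1, C2, O3 and N6 make a ring of four atoms at the transition state.

What would one say from the structures alone? The forecaster reasoned that both migrating atoms would have to bridge the two carbons at once, and it reasoned that nothing conjugating would be there to help. It therefore expected a costly exchange, though it thought that the amine lone pair and the tertiary carbon would keep the cost within bounds. For the sequence, the forecaster argued that the nitrogen lone pair could reach for C2 while N6 was still attached to C1. The forecaster pictured the oxygen as the weaker bridging partner, so its transfer was expected to come afterwards. From this it expected a path in two stages through a single saddle. The forecaster judged the product to be about as stable as the reactant, so the saddle should sit in the middle of the path.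

Now we walk the path from the reactant end. Two conventions go up on the board before any value. For the energies, barriers are counted from the minimum at the reactant end of the path; unless something else is named they are given in electronic energy, in the gas phase, at B3LYP-D3(BJ)/def2-SVP. For the bonding, bond orders are Wiberg bond orders in the IAO basis.

Our opening stop looks at the two bonds on C2 and at how N6 and O3 stand toward their new carbons: 24% into the stretch of the path in which the bonds change, the electronic energy at B3LYP-D3(BJ)/def2-SVP in the gas phase stands at 52.4 kcal/mol above the minimum at the reactant end of the path; C2-N6 is 2.13 Å long (bond order 0.15), C1-O3 is 2.69 Å long (0.01), C2-O3 is 2.11 Å long (0.47), C1-N6 is 1.48 Å long (0.94).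

How do the two changes at C2 line up with each other? In the calculation, along the path C2-O3 changes before C2-N6. The companion question concerns the two bonds of N6, and there the blind forecast that C2-N6 would change before C1-N6 along the path has the numbers leaning in its favour: they put C2-N6 ahead, though not by enough on every measure for a firm call.

Next we want the top of the path. For its location, the transition state comes at 51% of the stretch of the path in which the bonds change. The blind forecast that the transition state would be central holds: judged by how far the bond changes have come, the transition state is central.

How high is that top? The path's own summit gives a barrier in electronic energy above the minimum at the reactant end of the path at B3LYP-D3(BJ)/def2-SVP in the gas phase that comes to 74.7 kcal/mol. A single-point energy on the same geometries yields a barrier in electronic energy above the minimum at the reactant end of the path at ωB97M-V/def2-TZVP//B3LYP-D3(BJ)/def2-SVP in the gas phase that comes to 74.4 kcal/mol. Regarding the height, the blind forecast of 54.0 kcal/mol for the barrier in electronic energy above the minimum at the reactant end of the path at B3LYP-D3(BJ)/def2-SVP in the gas phase came out 20.7 kcal/mol too low.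

Beyond the top, the things to watch are the bond from O3 to C1 and the old bond from N6 to C1. We go close to the product end of the stretch and look at all four distances again: 98% into the stretch of the path in which the bonds change, the electronic energy at B3LYP-D3(BJ)/def2-SVP in the gas phase stands at 22.3 kcal/mol above the minimum at the reactant end of the path; C2-N6 is 1.47 Å long (bond order 0.97), C1-O3 is 1.73 Å long (0.76), C2-O3 is 2.50 Å long (0.01), C1-N6 is 2.30 Å long (0.06).

That leaves the overall form of the path, and here the blind forecast that the path would run in two stages does not hold: the path runs in one stage.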